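What becomes of this diazo compound and this alkynyl ketone when they react, and how high is the barrier of that step?

Start with the groups at the atoms that react, in the reaction as drawn: `c1ccc([CH:5]=[N+:8]=[N-:9])cc1.CC(=O)[C:6]#[CH:2]>>CC(=O)[C:6]1=[CH:2][C@@H:5](c2ccccc2)[N:8]=[N:9]1`.

As drawn, from left to right, this step is a 1,3-dipolar cycloaddition of a diazo compound to an alkyne.

In the diazo compound, `c1ccc([CH:5]=[N+:8]=[N-:9])cc1`, C5 carries a phenyl ring and one hydrogen, and a double bond joins it to N8. N8 bears the formal positive charge, and a second double bond joins it to the end atom N9, which bears the formal negative charge. The three atoms C5, N8 and N9 make one chain, with a carbon at one end and a nitrogen at the other.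

In the alkyne, `CC(=O)[C:6]#[CH:2]`, a triple bond joins C6 and C2. C6 carries an acetyl group, whose carbonyl carbon stands directly next to it, and C2 carries one hydrogen. Neither the phenyl ring nor the acetyl group has a bond among those that change.

Two bonds form. C5-C2 joins the carbon end of the chain to the alkyne carbon that bears the hydrogen, and N9-C6 joins the nitrogen end to the alkyne carbon that bears the acetyl group. In the same step, C5-N8 drops to a single bond and C2-C6 drops from a triple to a double bond. At the saddle point, C5, C2, C6, N9 and N8 form a ring of five atoms.

The product, `CC(=O)[C:6]1=[CH:2][C@@H:5](c2ccccc2)[N:8]=[N:9]1`, holds a new five-membered ring of three carbons and two nitrogens, and it has no formal charges. In it, C5 is a stereocentre bearing the phenyl ring and a hydrogen, C2 bears its hydrogen, C6 bears the acetyl group, and a double bond joins N8 and N9.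

The geometries come from B3LYP-D3(BJ)/def2-SVP; the barriers, electronic energies in the gas phase, count from the separated molecules.

From B3LYP/def2-SVP to B3LYP-D3(BJ)/def2-SVP this step's barrier goes from 13.9 kcal/mol to 7.4 kcal/mol: by -6.5 kcal/mol.

For that change the class's median is -7.9 kcal/mol over 226 steps computed alike; eight of ten lie between -9.7 kcal/mol and -6.2 kcal/mol; this step lies inside that span.

What to allow for on a next step of this class computed alike: 1.8 kcal/mol around the barrier at B3LYP/def2-SVP with the class's median added, as in eight of ten or more of these steps.

Tried on this step: 6.0 kcal/mol expected, 7.4 kcal/mol found at B3LYP-D3(BJ)/def2-SVP: off by 1.4 kcal/mol, inside the allowance.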